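The bonds to be made and broken are read from the labels of the reaction `C/[C:5](O)=[C:2](/[OH:6])[CH2:3]C>>[H]/[O+:6]=[C-:2]\[C:5](C)(O)[CH2:3]C`. This step is classed by the bonds that change in it: a carbon-carbon bond forms, a carbon-carbon bond breaks, a carbon-oxygen single bond becomes a double bond and a carbon-carbon double bond becomes a single bond; the other members are steps that start from one molecule, taken from a public data set and computed anew, that share this pattern. Of a structure only the changing bonds, and which of them have an atom in common, decide on membership; 10 non-hydrogen atoms is the largest member's size. The reactant is an open-chain alkene with a main chain of five carbons, and its double bond joins C2 and C5. Each of these two carbons bears a hydroxyl group. On C5 a methyl group stands beside the hydroxyl group. On C2 the hydroxyl oxygen is O6, and the remaining substituent is an ethyl group, attached through its methylene carbon C3. The ethyl group changes carbon in this step: the C3-C5 bond forms and the C3-C2 bond breaks. C2-O6 rises to a double bond, and C2-C5 drops to a single bond. At the saddle point, C2, C3 and C5 form a three-membered ring, and O6 lies outside it. In the product, C5 is a quaternary carbon bearing the methyl group, the hydroxyl group, the ethyl group and C2. C2 now has two neighbours, C5 and O6, and carries a formal negative charge, while O6, bonded to hydrogen, carries a formal positive charge. The product is neutral overall, with these opposite charges on adjacent atoms. Gas phase, electronic energies, barriers from the minimum at the reactant end of the path; the geometries come from B3LYP-D3(BJ)/def2-SVP. At B3LYP/def2-SVP this step's barrier is 80.8 kcal/mol, at B3LYP-D3(BJ)/def2-SVP 79.5 kcal/mol: a move by -1.3 kcal/mol. Of its class 73 steps are computed alike: for them that move has a median of -0.4 kcal/mol, and eight of ten lie between -0.9 kcal/mol and +0.3 kcal/mol: this step lies under the lower end of that span. The class's median move is small, -0.4 kcal/mol, so it is the allowance that counts; for a next step computed alike expect the barrier at B3LYP-D3(BJ)/def2-SVP within 0.7 kcal/mol of its barrier at B3LYP/def2-SVP plus the class's median: it held in eight of ten or more of these steps. Taken as it is, this step's barrier at B3LYP/def2-SVP misses the one at B3LYP-D3(BJ)/def2-SVP by 1.3 kcal/mol; the sum with the median, 80.4 kcal/mol, is 0.9 kcal/mol off, outside the allowance. This step belongs to the 73 steps counted.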